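At the reactant end of the path, before any bond has started to change, there are two molecules, and the reaction as drawn joins them into one: `[CH2:7]=[O+:6][O-:9].COC(=O)[C:8](F)=[CH2:1]>>COC(=O)[C@@:8]1(F)[O:9][O:6][CH2:7][CH2:1]1`. The step drawn here, read from left to right, is a 1,3-dipolar cycloaddition of a carbonyl oxide to an alkene.

What is the three-atom partner? It is the carbonyl oxide, a chain of C7, O6 and O9. C7 is a methylene carbon with two hydrogens, and a double bond joins it to O6. O6 carries a formal positive charge and is joined by a single bond to O9, the end atom, which carries a formal negative charge. This molecule bears no further group.

What is the two-carbon partner? It is an alkene with a methylene end, C1, joined by a double bond to C8. C8 bears a fluorine atom and a methyl ester group, attached through the ester carbon. Both groups therefore sit on the same alkene carbon, and C1 bears two hydrogens.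

Which new bonds join the partners? Two bonds form. C7-C1 forms between the two methylene carbons. O9-C8 forms between the end oxygen of the carbonyl oxide and the alkene carbon that bears the fluorine atom and the ester group.

What becomes of the two double bonds of the reactants? C7-O6 drops to a single bond. C1-C8 drops to a single bond. The two oxygens stay joined by a single bond on both sides of the arrow, and the product as drawn has no formal charges.

What does the product look like? It has a ring of five atoms, two of them oxygens side by side. Going round, the ring runs from C8 to O9, on to O6, then to C7 and C1, and back to C8. C7 and C1 are now two neighbouring methylene groups. C8 keeps its fluorine atom and its ester group, and its other two neighbours are O9 and C1, so it is a stereocentre as drawn.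

Which form of the transition state does this path pass through? It is the exo form, and in it the ester's carbonyl group is s-cis to the reacting C1-C8 double bond.

A bond's progress is the share made of its change in Wiberg bond order from end to end of the path; the energies, electronic, in the gas phase, at B3LYP-D3(BJ)/def2-SVP, count from the complex of the two partners. 1.8 kcal/mol up to the saddle point, -60.8 kcal/mol from end to end of the path. At the saddle point C7-C1 measures 2.39 Å (bond order 0.23) and O9-C8 measures 2.44 Å (bond order 0.15).

The 66 steps of its class, computed alike, have a median of 21% for how far the two forming bonds have come at the saddle point, and eight of ten lie between 17% and 27%; here it is 17% on the mean: this step lies at the lower edge of that span, within a point of its end. Halved at the median of their reaction energies, -52.5 kcal/mol, these steps show a median of 20% at the saddle points of the more downhill half and of 25% in the other half: in this class the bonds have come less far at the saddle points of the more downhill steps; this step is of the more downhill half. Three classes, computed alike and ordered by their median reaction energies, each with that median and, behind it, the median of how far the bonds have come at its saddle points: this step's own class, 66 steps: -52.5 kcal/mol, 21%; 53 steps of the kind a 1,3-dipolar cycloaddition of a diazo compound to an imine: -14.6 kcal/mol, 37%; 65 steps of the kind a sulfoxide syn elimination: +1.2 kcal/mol, 50%. In this step's class the bonds have come within 6 points of the class's median in eight of ten or more of the steps: so much to allow for on a next step of the class; less far the more downhill that next step is. At the more reliable ωB97M-V/def2-TZVP the median reaction energy for the sulfoxide syn elimination would be about +10 kcal/mol in place of +1.2 kcal/mol.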